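`c1ccc([CH:2]=[N+:3]=[N-:4])cc1.FC(F)(F)[C:6]#[CH:5]>>FC(F)(F)[C:6]1=[CH:5][C@@H:2](c2ccccc2)[N:3]=[N:4]1`

`CC(C)(C)[CH:2]=[N+:3]=[N-:4].FC(F)(F)[C:6]#[CH:5]>>CC(C)(C)[C@@H:2]1[N:3]=[N:4][C:6](C(F)(F)F)=[CH:5]1`

Read from left to right, both reactions drawn here are of one class: each is a 1,3-dipolar cycloaddition of a diazo compound to an alkyne.

Both reactions share one alkyne and one kind of diazo unit. The alkyne is terminal: C5 carries a hydrogen, C6 carries a trifluoromethyl group, and the two carbons are joined by a triple bond. The diazo unit is a chain of three atoms, C2, N3 and N4, linked by two double bonds, with a formal positive charge on N3 and a formal negative charge on the terminal N4; C2 carries one hydrogen. In the phenyl member and the tert-butyl member alike, two bonds form, C2-C5 and N4-C6, so the ends of the diazo chain join the two alkyne carbons. No bond is drawn as breaking outright. C2-N3, double in the diazo compound, is single in the product, and C5-C6, triple in the alkyne, is double in the product. The one group that is changed is the substituent on C2: a phenyl ring in the phenyl member, a tert-butyl group in the tert-butyl member. It is bonded directly to C2, a reacting atom that gains a bond. Each product is a five-membered ring of C2, N3, N4, C6 and C5, in that order, without formal charges, and N3-N4 is drawn in it as a double bond. C2 is the saturated ring carbon, holding a hydrogen, the changed group, N3 and C5.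

Electronic energy and the level B3LYP-D3(BJ)/def2-SVP apply to every barrier here; each structure is the one optimised in the gas phase, with the solvent model added by a single-point calculation; two barriers that lie 1.0 kcal/mol or less apart count as too close to call; both members' barriers are counted from the separated molecules. The phenyl member's barrier stands at 8.4 kcal/mol and the tert-butyl member's at 5.2 kcal/mol in the gas phase: the two lie 3.2 kcal/mol apart, and the tert-butyl member has the lower barrier. The barriers in a conductor-like polarizable continuum model of acetonitrile are 8.3 kcal/mol for the phenyl member and 4.6 kcal/mol for the tert-butyl member; the gap is 3.7 kcal/mol, and the lower barrier is the tert-butyl member's. Going from the gas phase to the conductor-like model of acetonitrile, the barrier of the phenyl member moves by -0.1 kcal/mol, that of the tert-butyl member by -0.6 kcal/mol; taken as the tert-butyl member's barrier less the phenyl member's, the gap is -3.2 kcal/mol in the gas phase and -3.7 kcal/mol in the conductor-like model of acetonitrile, a move of 0.5 kcal/mol. Among 406 counted pairs that 379 reactions of the class form, by size, the median move is 1.7 kcal/mol for a barrier and 0.6 kcal/mol for a gap, and eight gaps of ten move by 1.3 kcal/mol or less; counted over the 281 pairs whose gap is called in the gas phase: the same order in the conductor-like model of acetonitrile in 251, the other order in 2, too close to call in 28; this pair is among those counted. For a further pair of this class, the gap in the conductor-like model of acetonitrile is usually found within 1.3 kcal/mol of the gap in the gas phase; a single barrier is another matter: its median move, 1.7 kcal/mol, is at least twice the gap's, 0.6 kcal/mol; none of these numbers says how accurate the continuum model is. Here the gap moves by 0.5 kcal/mol, which is within the allowance of 1.3 kcal/mol; and the order stands: the lower barrier is the tert-butyl member's in the gas phase and in the conductor-like model of acetonitrile.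

How often such an estimate holds was counted on some computed cases of the class; for further cases it may hold less often.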